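The reactant end of the path holds two molecules, and the reaction as drawn joins them into one ring: `C[N-:1][N+:6]#[C:2]C(F)(F)F.CC(=O)N[C:7](C)=[CH2:8]>>CC(=O)N[C@@:7]1(C)[N:1](C)[N:6]=[C:2](C(F)(F)F)[CH2:8]1`. In the first molecule, N1 carries a methyl group and the formal negative charge. N6 carries the formal positive charge and is joined by a triple bond to C2, which bears the trifluoromethyl group. In the second molecule, C7 bears a methyl group and the nitrogen of an amide group, and a double bond joins C7 to C8, a methylene end.

The step drawn here, read from left to right, is a 1,3-dipolar cycloaddition of a nitrile imine to an alkene.

Two bonds form, C2-C8 and N1-C7, and the product has a ring of five atoms: N1, N6, C2, C8 and C7. In that ring N6 and C2 are joined by a double bond. N1 is bonded to its methyl carbon, to N6 and to C7. C8 is a ring methylene between C2 and C7. The amide group and the methyl group on C7 stand outside the ring, and both formal charges of the first molecule are absent from the product.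

The numbers on this path need their terms. Unless something else is named, barriers are counted from the complex of the two partners and given in electronic energy, in the gas phase, at B3LYP-D3(BJ)/def2-SVP. The charges are IAO charges and the bond orders are of Wiberg's kind, in the IAO basis.

Start with the two pairs of atoms that must meet, C2 with C8 and N1 with C7. At 2% of the stretch of the path in which the bonds change, the electronic energy at B3LYP-D3(BJ)/def2-SVP in the gas phase is 8.4 kcal/mol above the complex of the two partners, with C2-C8 at 2.64 Å (bond order 0.07), N1-C7 at 2.80 Å (0.04).

Where does the transition state lie? 22% of the stretch of the path in which the bonds change lies before the transition state. Judged by how far the bond changes have come at the transition state, 18% on average (under 40% early, over 60% late), the transition state is early; the per cent of the stretch says where it lies on the way, which is another measure.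

How high does the transition state stand? The calculation finds a 10.5 kcal/mol barrier at B3LYP-D3(BJ)/def2-SVP in the gas phase, in electronic energy, above the complex of the two partners. The same saddle point carries an 11.4 kcal/mol barrier at ωB97M-V/def2-TZVP//B3LYP-D3(BJ)/def2-SVP in the gas phase, in electronic energy, above the complex of the two partners.

Along the path the bonds change in one stage. Do the new bonds C2-C8 and N1-C7 change together or one after the other? Along the path N1-C7 lags behind C2-C8. C2-C8 reaches half of its change at 36% of the stretch of the path in which the bonds change, and N1-C7 reaches half of its change at 64% of that stretch.

C2 is the carbon with the trifluoromethyl group and C8 the methylene end. N1 is the nitrogen with the methyl group and C7 the carbon with the amide nitrogen. What lengths and bond orders do C2-C8 and N1-C7 show further along the stretch? At 51% of the stretch of the path in which the bonds change, the electronic energy at B3LYP-D3(BJ)/def2-SVP in the gas phase is 4.1 kcal/mol below the complex of the two partners, with C2-C8 at 1.74 Å (bond order 0.80), N1-C7 at 2.39 Å (0.36).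

At 51% of that stretch the path is not yet at its end: the energy there lies 53.4 kcal/mol above the minimum at the product end of the path. The whole step has a reaction energy of -57.5 kcal/mol at B3LYP-D3(BJ)/def2-SVP in the gas phase, in electronic energy, between the minima at the two ends of the path. This step's reaction energy is better taken from ωB97M-V/def2-TZVP, which on the same geometries gives -67.3 kcal/mol.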